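What happens to the bonds when these two molecules meet, and how high is the barrier?

Let us start with what the drawing tells us: `O=[C:6]=[C:7](Cl)Cl.C[Si](C)(C)[C:3]#[C:9]C(F)(F)F>>C[Si](C)(C)[C:3]1=[C:9](C(F)(F)F)[C:6](=O)[C:7]1(Cl)Cl`. C7 carries two chlorine atoms and C6 is doubly bonded to oxygen, while C3 carries the trimethylsilyl group and C9 the trifluoromethyl group. Partner A is `O=[C:6]=[C:7](Cl)Cl`, which bears C6 and C7, and partner B is `C[Si](C)(C)[C:3]#[C:9]C(F)(F)F`, which bears C3 and C9. As drawn, from left to right, this step is a [2+2] cycloaddition of a ketene with an alkyne to a cyclobutenone. C7-C3 and C6-C9 are the two bonds that form. The double bond C7-C6 ends as a single bond, and the triple bond C9-C3 ends as a double bond. The product as drawn holds a four-membered ring. Three things are open now: how the two new bonds share the work, which partner gives charge to the other, and how high the climb is.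

Take the new bonds. The optimised saddle point has lengths of 2.85 Å for C7-C3 and 1.88 Å for C6-C9 at the transition state, with a single imaginary frequency of 318i cm-1. The ring in the product has a C7-C3 distance of 1.53 Å at the product end of the path and a C6-C9 distance of 1.49 Å. The bond orders are of Wiberg's kind, in the IAO basis and the charges are IAO charges, at B3LYP-D3(BJ)/def2-SVP. Which of the two new bonds has come further? At the transition state, C6-C9 is further along than C7-C3. C6-C9 stands at 39% of its change in bond order at the transition state, while C7-C3 stands at 9% of its change in bond order. In the motion across the saddle point, C6-C9 makes up 98% of the stretching of the two forming bonds in the imaginary mode. Where does this place the saddle point between the two ends of the path? The saddle point is early, and the two forming bonds have made 24% of their change in bond order on average at the transition state.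

Now the charge. Which partner gives, and which takes? Partner B has given up 0.22 e of charge at the transition state, and partner A has taken up 0.22 e of charge at the transition state. C3 carries -0.27 e on C3 at the reactant end of the path and -0.16 e on C3 at the transition state. C6 carries 0.42 e on C6 at the reactant end of the path and 0.32 e on C6 at the transition state.

That leaves the height of the climb. Here the level is ωB97M-V/def2-TZVP//B3LYP-D3(BJ)/def2-SVP in the gas phase, energies are told in enthalpy and a barrier is measured from the complex of the two partners, save where something else is named. The calculation gives a barrier of 19.5 kcal/mol in enthalpy above the complex of the two partners at ωB97M-V/def2-TZVP//B3LYP-D3(BJ)/def2-SVP in the gas phase. And where does the step end? It closes with a -45.6 kcal/mol reaction energy in enthalpy between the minima at the two ends of the path at ωB97M-V/def2-TZVP//B3LYP-D3(BJ)/def2-SVP in the gas phase.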